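The bonds to be made and broken can be read off the atom labels of this reaction: `C=C[CH:3]=[CH2:8].C1[CH:2]=[C:4]1[CH3:7]>>C=C[CH2:3][CH2:8][CH:2]1C[C:4]1=[CH2:7]`. In this step, as in every member of its class, a carbon-carbon bond forms, a carbon-hydrogen bond forms, a carbon-hydrogen bond breaks, a carbon-carbon single bond becomes a double bond and two carbon-carbon double bonds become single bonds; the members are steps that start from two molecules, all from a public data set and recomputed here. In the steps of one class the same bonds change and the same ones share an atom; the members have at most 10 non-hydrogen atoms.

H7-C3 and C2-C8 are the two bonds that form; C7-H7 is the one that breaks, so H7 passes from C7 to C3. One molecule is butadiene, a chain of four carbons with two double bonds. Its double bond C3-C8 is the one in play: C8 is a terminal methylene carbon, and C3 is an inner carbon with one hydrogen and a vinyl group. The other molecule is methylcyclopropene, a three-membered ring made of C2, C4 and an unlabelled methylene carbon, with C2 and C4 joined by the ring double bond. C2 carries one hydrogen. C4 carries the methyl carbon C7, and H7 is one of the three hydrogens on C7. In the same step C7-C4 rises to a double bond, while C4-C2 and C3-C8 each drop to a single bond. At the saddle point the reacting atoms C2, C3, C4, C7, C8 and H7 form a ring of six atoms. The product is a methylenecyclopropane: C7 is now a terminal methylene carbon on the ring at C4, C2 bears the new chain through C8, and C3 is a methylene carbon carrying the former H7 beside the vinyl group.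

Electronic energies in the gas phase, barriers from the separated molecules; both levels on geometries from B3LYP-D3(BJ)/def2-SVP. This step's barrier reads 24.6 kcal/mol at B3LYP-D3(BJ)/def2-SVP and 33.8 kcal/mol at ωB97M-V/def2-TZVP, a move by +9.2 kcal/mol. Its class, 41 steps computed alike, has a median of +8.4 kcal/mol for that change, with eight of ten from +7.5 kcal/mol to +10.1 kcal/mol: this step lies inside that span. In eight of ten or more of these steps the class's median, added to the barrier at B3LYP-D3(BJ)/def2-SVP, gave the barrier at ωB97M-V/def2-TZVP to within 1.7 kcal/mol: on a next step of the class computed alike allow for that much. Left as it stands, this step's 24.6 kcal/mol at B3LYP-D3(BJ)/def2-SVP lies 9.2 kcal/mol from its barrier at ωB97M-V/def2-TZVP; the sum with the median, 33.0 kcal/mol, is 0.8 kcal/mol off, within the allowance. This step is one of the 41 steps counted.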